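The bonds that have to be broken and made are read off the labels of `O=[C:1]1[CH2:3][C@@:6](c2ccc(F)cc2)(C(F)(F)F)[O:4]1>>O=[C:1]=[CH2:3].Fc1ccc([C:6](C(F)(F)F)=[O:4])cc1`. C3-C6 breaks and O4-C1 breaks. C3-C1 rises to a double bond, and C6-O4 rises to a double bond. No new bond joins two atoms that stand apart in the reactant. The reactant `O=[C:1]1[CH2:3][C@@:6](c2ccc(F)cc2)(C(F)(F)F)[O:4]1` is a beta-lactone, and its four-membered ring runs from C1 through C3, C6 and O4 back to C1. C1 is the carbonyl carbon and carries the exocyclic oxygen. C3 is a methylene carbon, and O4 is the ring oxygen, bonded to C1 and C6. C6 is a quaternary carbon that bears the para-fluorophenyl group and the trifluoromethyl group; with four different groups on it, C6 is a stereocentre. Each of the four ring bonds stands among the changes. The two bonds that break share no atom: they lie opposite each other in the ring, and the two that gain double-bond character lie opposite each other as well. A cut along the two breaking bonds divides the ring into two pairs of atoms, C1 with C3 and C6 with O4. The pair C1 and C3 keeps the exocyclic oxygen and the two methylene hydrogens and leaves as the ketene `[CH2:3]=[C:1]=O`, in which C1 carries two double bonds, one to C3 and one to oxygen. The pair C6 and O4 keeps the para-fluorophenyl group and the trifluoromethyl group and leaves as the ketone `[O:4]=[C:6](c1ccc(F)cc1)C(F)(F)F`. C6 is bonded to three atoms in this ketone, and its stereocentre is gone. No hydrogen moves, and neither substituent on C6 has a bond that changes. One molecule becomes two, and the tally of electron pairs balances: two single bonds are lost and two double bonds appear. How high is the saddle point that separates the lactone from the two fragments?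

No structure was relaxed in a solvent: each number there rests on single points at the gas-phase geometries and is set against the gas phase; energies are electronic, at B3LYP-D3(BJ)/def2-SVP, the barrier counted from the minimum at the reactant end of the path; 0.5 kcal/mol or less counts as about the same. The calculation assigns this ring cleavage a barrier of 52.3 kcal/mol in the gas phase. With the conductor-like model, acetonitrile raises the barrier by 2.3 kcal/mol; toluene raises it by 1.2 kcal/mol. With SMD, acetonitrile raises the barrier by 3.1 kcal/mol; toluene raises it by 1.6 kcal/mol. Between the conductor-like model and SMD the barrier differs most for acetonitrile: by 0.8 kcal/mol, SMD's being the higher. The charges are IAO charges. The labelled atoms are the ring atoms as drawn, the carbonyl carbon C1, the methylene carbon C3, the ring oxygen O4 and the substituted carbon C6, and at them C3-C6 and O4-C1 break, C3-C1 rises to a double bond and C6-O4 rises to a double bond. At the transition state the labelled atoms bear 0.21 e more charge, signs aside, than at the reactant end of the path. Take 100 steps computed alike whose labelled atoms bear over 0.10 e more charge, signs aside, at the transition state: acetonitrile in the conductor-like model lowers the barrier in 71 of them, leaves it about the same in 20 and raises it in 9; this step is among the 9 with the higher barrier; in SMD acetonitrile raises this step's barrier.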